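Student: In `C[CH:6]([CH:9]=[O:7])[CH:1]([OH:5])NN`, how does the molecule come apart into `C/C=C\O` and `NNC=O`, and where along the way does the energy peak?

Tutor: Look at what sits on the reacting atoms. C1 carries a hydroxyl group, made of O5 and H5, and a hydrazinyl group. Its neighbour C6 bears a methyl group and the aldehyde carbon C9, which is double-bonded to O7. With labels the step reads `C[CH:6]([CH:9]=[O:7])[CH:1](NN)[OH:5]>>C/[CH:6]=[CH:9]\[OH:7].NN[CH:1]=[O:5]`. Count round from O7 through C9, C6, C1 and O5 to H5, and you have six atoms, so the reacting atoms can close a ring of six at the transition state. Within that ring O7-H5 forms, H5-O5 breaks and C6-C1 breaks. On the drawn structures C1-O5 rises to a double bond, C9-C6 rises to a double bond, and C9-O7 drops to a single bond. An enol and a formyl hydrazine leave.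

A forecaster who saw only the structures tried to say how this would run. The forecaster reasoned that the nitrogen on C1 would feed its lone pair into the new carbonyl group and so ease the cleavage. It expected the methyl group on C6 to help the new carbon-carbon double bond slightly. The forecaster thought that O7 would be a weak acceptor for the hydrogen and that the enol would be a poor product, so that the barrier should stay well above an easy one. The forecaster judged the hydrogen shift to be the cheaper motion, so it expected H5-O5 to change before C6-C1. The forecaster assumed balanced bond making and breaking, so the transition state should be central. It expected one continuous passage with no hidden pause.

Now we walk the path. Two conventions before any number. For the energies, the level is B3LYP-D3(BJ)/def2-SVP in the gas phase and the energies are given in electronic energy, unless something else is named; a barrier is counted from the minimum at the reactant end of the path. For the bonds, the charges are IAO charges and the bond orders are of Wiberg's kind, in the IAO basis.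

Start near the reactant end and look at the distance from H5 to each oxygen and at the carbon-carbon bond: at 2% of the stretch of the path in which the bonds change the electronic energy at B3LYP-D3(BJ)/def2-SVP in the gas phase is 4.3 kcal/mol above the minimum at the reactant end of the path, with O7-H5 at 1.71 Å (bond order 0.10), H5-O5 at 0.98 Å (0.77), C6-C1 at 1.66 Å (0.85).

Where is the top? In the calculation, the transition state lies at 55% of the stretch of the path in which the bonds change. On the position: the blind forecast that the transition state would be central holds: judged by how far the bond changes have come, the transition state is central.

How high is it? The calculation gives a 17.9 kcal/mol barrier in electronic energy above the minimum at the reactant end of the path at B3LYP-D3(BJ)/def2-SVP in the gas phase. On the same geometry a second method gives a 24.2 kcal/mol barrier in electronic energy above the minimum at the reactant end of the path at ωB97M-V/def2-TZVP//B3LYP-D3(BJ)/def2-SVP in the gas phase. On the height: the blind forecast of 32.0 kcal/mol for the barrier in electronic energy above the minimum at the reactant end of the path at B3LYP-D3(BJ)/def2-SVP in the gas phase came out 14.1 kcal/mol too high.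

Next, look past the top and ask which oxygen holds H5 there and what remains between C6 and C1: at 76% of the stretch of the path in which the bonds change the electronic energy at B3LYP-D3(BJ)/def2-SVP in the gas phase is 9.3 kcal/mol above the minimum at the reactant end of the path, with O7-H5 at 1.00 Å (bond order 0.67), H5-O5 at 1.47 Å (0.19), C6-C1 at 2.35 Å (0.13).

Do the bonds change one by one? For the carbon-carbon bond the calculation says that C6-C1 reaches half of its change at 47% of the stretch of the path in which the bonds change. For the hydroxyl bond, H5-O5 reaches half of its change at 61% of that stretch. At the top itself, at the transition state, H5-O5 is less advanced than C6-C1. On the sequence: the blind forecast that H5-O5 would change before C6-C1 along the path has the numbers leaning against it: they put C6-C1 ahead, though not by enough on every measure for a firm call.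

Is there any pause on the way? On the shape of the path: the forecast that the path would run in one stage holds: the path has a single stage.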